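`C/[CH:3]=[CH:1]/[CH:5]=[CH2:6].Fc1ccccc1C[CH:4]=[O:9]`

The question: which numbers can be quoted as the barrier of this step, and from where does each one count?

The bonds change in a ring of six atoms, C3, C1, C5, C6, C4 and O9, in the step `C/[CH:3]=[CH:1]/[CH:5]=[CH2:6].Fc1ccccc1C[CH:4]=[O:9]>>C[C@@H:3]1[CH:1]=[CH:5][CH2:6][C@H:4](Cc2ccccc2F)[O:9]1`. As drawn, from left to right, this step is a hetero-Diels-Alder reaction of a diene with a heterodienophile. The diene `[CH2:6]=[CH:5]/[CH:1]=[CH:3]/C` has a methyl group on C3 and a methylene end at C6. The heterodienophile `[O:9]=[CH:4]Cc1ccccc1F` offers C4 and O9, and C4 bears the fluorinated benzyl group. Two bonds form, C6-C4 and C3-O9. C5-C1 rises to a double bond, while C1-C3, C6-C5 and C4-O9 each drop to a single bond. The product `C[C@@H:3]1[CH:1]=[CH:5][CH2:6][C@H:4](Cc2ccccc2F)[O:9]1` is a six-membered ring that contains O9, and the transition state has the endo shape.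

How high is the saddle point, from which zero, at which level and in which medium? The setting, unless another is named: electronic energy, ωB97M-V/def2-TZVP//B3LYP-D3(BJ)/def2-SVP, the gas phase, with a barrier measured from the separated molecules. In that setting the step has a barrier of 19.9 kcal/mol at ωB97M-V/def2-TZVP//B3LYP-D3(BJ)/def2-SVP in the gas phase, in electronic energy, above the separated molecules.

The two partners also meet in a complex at the reactant end of the path, and this minimum is a second starting point. The same saddle point then has a barrier of 22.7 kcal/mol at ωB97M-V/def2-TZVP//B3LYP-D3(BJ)/def2-SVP in the gas phase, in electronic energy, above the complex of the two partners. The distance between the two zeros can also be read at the level of the geometry itself. Counted from the complex of the two partners the barrier in electronic energy at B3LYP-D3(BJ)/def2-SVP in the gas phase is 5.5 kcal/mol higher than counted from the separated molecules. One caution: in a basis of this size each partner borrows the other's basis functions once the two are close, which lowers the complex and the transition state by a few kcal/mol against the separated molecules (basis-set superposition).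

What do other levels make of the same geometries? One set of structures, the saddle point and the minima on both sides as optimised at B3LYP-D3(BJ)/def2-SVP, gives a barrier in electronic energy above the separated molecules in the gas phase of 13.6 kcal/mol at B3LYP-D3(BJ)/def2-SVP, 18.4 kcal/mol at B3LYP-D3(BJ)/def2-TZVP, 18.1 kcal/mol at M06-2X/6-311+G(d,p), 18.8 kcal/mol at ωB97X-D/6-311+G(d,p) and 19.9 kcal/mol at ωB97M-V/def2-TZVP. Set against B3LYP-D3(BJ)/def2-SVP, B3LYP-D3(BJ)/def2-TZVP//B3LYP-D3(BJ)/def2-SVP raises the barrier, counted from the separated molecules, by 4.8 kcal/mol; both barriers are in electronic energy in the gas phase. The next comparison runs the same way: set against B3LYP-D3(BJ)/def2-SVP, M06-2X/6-311+G(d,p)//B3LYP-D3(BJ)/def2-SVP raises the barrier, counted from the separated molecules, by 4.5 kcal/mol; both barriers are in electronic energy in the gas phase. The third one completes the series: set against B3LYP-D3(BJ)/def2-SVP, ωB97X-D/6-311+G(d,p)//B3LYP-D3(BJ)/def2-SVP raises the barrier, counted from the separated molecules, by 5.2 kcal/mol; both barriers are in electronic energy in the gas phase.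

What does a continuum medium do to the barrier? Going from the gas phase to a conductor-like polarizable continuum model of toluene at B3LYP-D3(BJ)/def2-SVP, in electronic energy, raises the barrier, counted from the separated molecules, by 1.8 kcal/mol, and going from the gas phase to the SMD (solvation model based on density) continuum model of toluene at B3LYP-D3(BJ)/def2-SVP, in electronic energy, raises the barrier, counted from the separated molecules, by 2.2 kcal/mol. The other solvent gives a second pair: going from the gas phase to a conductor-like polarizable continuum model of acetonitrile at B3LYP-D3(BJ)/def2-SVP, in electronic energy, raises the barrier, counted from the separated molecules, by 3.3 kcal/mol, and going from the gas phase to the SMD (solvation model based on density) continuum model of acetonitrile at B3LYP-D3(BJ)/def2-SVP, in electronic energy, raises the barrier, counted from the separated molecules, by 3.4 kcal/mol.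

Where does the step lead? The path has a reaction energy of -22.3 kcal/mol at ωB97M-V/def2-TZVP//B3LYP-D3(BJ)/def2-SVP in the gas phase, in electronic energy, between the minima at the two ends of the path. The step shows a reaction energy of -19.1 kcal/mol at B3LYP-D3(BJ)/def2-SVP in the gas phase, in electronic energy, between the minima at the two ends of the path.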